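Look at the two molecules as drawn before you think about any energy: `c1ccc([C:4]#[N+:9][CH2-:1])cc1` and `C/[CH:5]=[CH:6]\C(F)(F)F`. What sits on the atoms that will react? In the first molecule, C4 carries a phenyl group and is triply bonded to N9, while C1 is a bare methylene end with two hydrogens, bonded to N9. The formal charges are drawn on this chain as well: plus on N9, minus on C1. In the second molecule, C5 and C6 are joined by a double bond; C5 carries a methyl group and C6 carries a trifluoromethyl group. So each partner has two unlike ends.

What can these partners do? C1 and C4 are the two ends of the chain, and each can bond to one alkene carbon. Two bonds form, and there are two ways to pair the ends. Either way, the product has a five-membered ring holding one nitrogen and four carbons.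

Path 1 pairs C4 with C5 and C1 with C6: `c1ccc([C:4]#[N+:9][CH2-:1])cc1.C/[CH:5]=[CH:6]\C(F)(F)F>>C[C@H:5]1[C:4](c2ccccc2)=[N:9][CH2:1][C@H:6]1C(F)(F)F`. Here C4-C5 forms and C1-C6 forms, and the methyl-bearing carbon ends up beside the phenyl-bearing carbon in the ring. Path 2 swaps the partners: `c1ccc([C:4]#[N+:9][CH2-:1])cc1.C/[CH:5]=[CH:6]\C(F)(F)F>>C[C@@H:5]1[CH2:1][N:9]=[C:4](c2ccccc2)[C@@H:6]1C(F)(F)F`. Here C4-C6 forms and C1-C5 forms, and the trifluoromethyl-bearing carbon ends up beside the phenyl-bearing carbon. On each path the bond between C5 and C6 drops to a single bond, and the triple bond between C4 and N9 drops to a double bond.

Which pairing would you bet on from the structures alone? The forecaster reasoned that C4 would be the nucleophilic end and that C1 would be the end accepting electrons. The forecaster thought that the trifluoromethyl group would pull density inductively and make C5 the site a nucleophile prefers. Pairing C4 with C5 and C1 with C6 would then give path 1, the matched case. The forecaster argued that path 2 would invert that electronic match and force the phenyl end toward the trifluoromethyl carbon. The forecaster expected that path 1 would have the lower barrier.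

Energies are given in electronic energy at ωB97M-V/def2-TZVP//B3LYP-D3(BJ)/def2-SVP in the gas phase and a barrier is counted from the separated molecules, unless something else is named. The blind forecast that path 1 would have the lower barrier does not hold: the barrier in electronic energy above the separated molecules at ωB97M-V/def2-TZVP//B3LYP-D3(BJ)/def2-SVP in the gas phase on path 2, 3.2 kcal/mol, and that on path 1, 2.2 kcal/mol, are about the same.

How close is that pair? The barrier in electronic energy above the separated molecules at ωB97M-V/def2-TZVP//B3LYP-D3(BJ)/def2-SVP in the gas phase of path 1 and that of path 2 lie 1.0 kcal/mol apart, which counts as about the same. Path 1 and path 2 lie too close to name a winner.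

Then what do the transition states themselves look like? The charges are IAO charges and the bond orders are of Wiberg's kind, in the IAO basis, at B3LYP-D3(BJ)/def2-SVP. The transition state is early in both paths. And how do the two new bonds of path 2 stand against each other? At the transition state of path 2, C1-C5 and C4-C6 are about equally far along. Now put the two paths side by side: the two paths are about the same in the mean share of their change in bond order that the two forming bonds have made, the charge on C4, the charge on C1 and the synchronicity, all at the transition state.

So where can you look for a difference? Your eye goes next to C5 and C6, the two atoms whose partners were swapped at the fork. The calculation shows C5 with a charge of -0.10 e at the transition state of path 1 and C6 with a charge of -0.27 e. The other path has C5 with a charge of -0.13 e at the transition state of path 2 and C6 with a charge of -0.24 e.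

And what about the two products? The reaction energy in electronic energy between the separate, relaxed molecules of the two sides at ωB97M-V/def2-TZVP//B3LYP-D3(BJ)/def2-SVP in the gas phase on path 2, -77.9 kcal/mol, is higher than that on path 1, -79.9 kcal/mol.

What about the level that produced the geometries? The barrier in electronic energy above the separated molecules at B3LYP-D3(BJ)/def2-SVP in the gas phase on path 2, -1.5 kcal/mol, and that on path 1, -1.6 kcal/mol, are about the same.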